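`C[B:4](C)[C@@H:2]1[CH:8]=[CH:1][C:6](c2cccc(Cl)c2)=[CH:9]1`

We start with what the drawing gives us. C2 carries the dimethylboryl group and one hydrogen, and its ring neighbours are C8 and C9. C8 has a double bond to C1, and C9 has a double bond to C6, which bears the chlorophenyl group. We write the step out as `C[B:4](C)[C@@H:2]1[CH:8]=[CH:1][C:6](c2cccc(Cl)c2)=[CH:9]1>>C[B:4](C)[C@H:8]1[CH:2]=[CH:9][C:6](c2cccc(Cl)c2)=[CH:1]1`. B4-C2 breaks and B4-C8 forms. C2-C9 rises to a double bond, and so does C1-C6. C8-C1 drops to a single bond, and so does C6-C9.

As drawn, from left to right, this step is a [1,5]-sigmatropic shift of a boryl group around a cyclopentadiene ring.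

The two sides of this step are mirror images of one molecule, which a drawing without stereo marks does not show: the step is degenerate.

What should this cost? The forecaster pictured a single bridged transition state with boron partly bonded to both C2 and C8. It reasoned that the empty p orbital on boron could interact with the diene pi system, so that no intermediate would be needed. The forecaster thought the long and polarizable carbon-boron bond would make the shift easy. It reasoned that the two methyl groups would leave the empty orbital available, which should keep the barrier down. For the two ends of the step, the forecaster compared the minima. It reasoned that C6 would stay internal to the diene on both sides. The forecaster concluded that the two sides should lie level in energy.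

We fix our terms: what follows is electronic energy at ωB97M-V/def2-TZVP on geometries from B3LYP-D3(BJ)/def2-SVP in the gas phase wherever nothing else is named, with each barrier counted from the reactant at its lowest located minimum. Our starting figure is a barrier in electronic energy above the reactant at its lowest located minimum at ωB97M-V/def2-TZVP//B3LYP-D3(BJ)/def2-SVP in the gas phase that comes to 4.0 kcal/mol. The blind forecast of 13.0 kcal/mol for the barrier in electronic energy above the reactant at its lowest located minimum at ωB97M-V/def2-TZVP//B3LYP-D3(BJ)/def2-SVP in the gas phase came out 9.0 kcal/mol too high.

Now we walk through the kinds of energy at this one saddle point. Zero-point energy is the vibrational energy that a molecule keeps even in its lowest vibrational state. With it included, we have a barrier in electronic energy with zero-point energy above the reactant at its lowest located minimum at ωB97M-V/def2-TZVP//B3LYP-D3(BJ)/def2-SVP in the gas phase that comes to 3.8 kcal/mol. Enthalpy comes next, as a barrier in enthalpy above the reactant at its lowest located minimum at ωB97M-V/def2-TZVP//B3LYP-D3(BJ)/def2-SVP in the gas phase that comes to 3.3 kcal/mol. The board then takes a barrier in free energy (harmonic, 1 atm) above the reactant at its lowest located minimum at ωB97M-V/def2-TZVP//B3LYP-D3(BJ)/def2-SVP in the gas phase that comes to 5.0 kcal/mol. Treating the low modes separately brings us to a barrier in free energy (low modes after Grimme, 1 atm) above the reactant at its lowest located minimum at ωB97M-V/def2-TZVP//B3LYP-D3(BJ)/def2-SVP in the gas phase that comes to 4.5 kcal/mol. Changing the standard state, we write a barrier in free energy (harmonic, 1 M) above the reactant at its lowest located minimum at ωB97M-V/def2-TZVP//B3LYP-D3(BJ)/def2-SVP in the gas phase that comes to 5.0 kcal/mol. The last entry of this column is a barrier in free energy (low modes after Grimme, 1 M) above the reactant at its lowest located minimum at ωB97M-V/def2-TZVP//B3LYP-D3(BJ)/def2-SVP in the gas phase that comes to 4.5 kcal/mol.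

Now we hold the structures still and change the method. Keeping the structures of the saddle point and of the minima on both sides as B3LYP-D3(BJ)/def2-SVP gave them, the barrier in electronic energy above the reactant at its lowest located minimum in the gas phase is 4.6 kcal/mol at B3LYP-D3(BJ)/def2-SVP, 3.2 kcal/mol at M06-2X/6-311+G(d,p), 2.4 kcal/mol at M06-2X/6-31G(d), 2.7 kcal/mol at PBE0-D3(BJ)/def2-TZVP and 4.0 kcal/mol at ωB97M-V/def2-TZVP. Going through the shifts, set against B3LYP-D3(BJ)/def2-SVP, M06-2X/6-311+G(d,p)//B3LYP-D3(BJ)/def2-SVP lowers the barrier, counted from the reactant at its lowest located minimum, by 1.4 kcal/mol, both in electronic energy in the gas phase. Next on the board, set against B3LYP-D3(BJ)/def2-SVP, M06-2X/6-31G(d)//B3LYP-D3(BJ)/def2-SVP lowers the barrier, counted from the reactant at its lowest located minimum, by 2.2 kcal/mol, both in electronic energy in the gas phase. And at the end of the row, set against B3LYP-D3(BJ)/def2-SVP, PBE0-D3(BJ)/def2-TZVP//B3LYP-D3(BJ)/def2-SVP lowers the barrier, counted from the reactant at its lowest located minimum, by 1.9 kcal/mol, both in electronic energy in the gas phase.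

That leaves the place where the step leads. We write down a reaction energy in electronic energy between the minima at the two ends of the path at ωB97M-V/def2-TZVP//B3LYP-D3(BJ)/def2-SVP in the gas phase that comes to -0.1 kcal/mol. We also have a reaction energy in electronic energy between the minima at the two ends of the path at B3LYP-D3(BJ)/def2-SVP in the gas phase that comes to 0.0 kcal/mol. We add a reaction energy in electronic energy between the separate, relaxed molecules of the two sides at ωB97M-V/def2-TZVP//B3LYP-D3(BJ)/def2-SVP in the gas phase that comes to 0.0 kcal/mol. The blind forecast of 0.0 kcal/mol for the reaction energy in electronic energy between the separate, relaxed molecules of the two sides at ωB97M-V/def2-TZVP//B3LYP-D3(BJ)/def2-SVP in the gas phase came out exactly right, which counts as a hit.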